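How do I read this step from its structures, and what does the calculation make of its reaction energy?

Start with the groups at the reacting atoms, in the reaction as drawn: `CC(=O)[C:8]#[N+:6][S-:3].CN(C)C(=O)[C:5]#[N:7]>>CC(=O)[c:8]1[n:6][s:3][c:5](C(=O)N(C)C)[n:7]1`. An acetyl group sits on C8, the carbon end of the nitrile sulfide `CC(=O)[C:8]#[N+:6][S-:3]`, and a dimethylamide group sits on C5, the carbon of the cyano group in `CN(C)C(=O)[C:5]#[N:7]`. In both cases the atom bonded directly to the reacting carbon is a carbonyl carbon. S3 and N7, the other two reacting atoms, carry no group at all.

The step drawn here, read from left to right, is a 1,3-dipolar cycloaddition of a nitrile sulfide to a cyano group.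

On the left stand two separate molecules. In the nitrile sulfide, C8-N6 is drawn as a triple bond, and the formal charges stand on N6, positive, and S3, negative. In the other molecule, N7-C5 is drawn as a triple bond, with N7 at the open end of the chain.

On the right stands one molecule, `CC(=O)[c:8]1[n:6][s:3][c:5](C(=O)N(C)C)[n:7]1`, with a five-membered ring and no formal charges. Two bonds are new: C8-N7 forms between the carbon end of the nitrile sulfide and the cyano nitrogen, and S3-C5 forms between the sulfur and the cyano carbon. C8 now stands between the nitrogens N6 and N7, and S3 between N6 and C5. Neither C8-N6 nor N7-C5 is drawn as a triple bond on this side; both are ring bonds. No two atoms bonded on the left are parted on the right.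

Geometries, harmonic frequencies and energies are all computed at B3LYP-D3(BJ)/def2-SVP in the gas phase; for both reaction energies the reactant side's energy is taken off the product side's: a difference between the separate, relaxed molecules of the two sides; in this class two molecules become one; each species counts as an ideal gas at 1 atm, 298.15 K. In electronic energy the reaction energy is -57.6 kcal/mol, in free energy -39.3 kcal/mol: this step's correction comes to +18.3 kcal/mol. The entropy term alone comes to +15.6 kcal/mol: the product is one molecule where two moved and turned freely, and that motion is now vibration; zero-point energy and thermal enthalpy make up the other +2.7 kcal/mol of the correction. Taking every class together, over 22,021 computed steps in which two molecules become one, none larger than 28 non-hydrogen atoms, the corrections have their median at +18.1 kcal/mol; +16.1 kcal/mol to +19.7 kcal/mol holds four in five; for a similar step of a class not counted here: add 18.1 kcal/mol to its electronic reaction energy; margin 2.0 kcal/mol. The margin is too narrow for some kinds of joining, though, whose correction is only about 15 kcal/mol. The 61 steps counted for this class have their median correction at +17.4 kcal/mol, and four in five of the corrections lie between +16.4 kcal/mol and +18.3 kcal/mol; this step lies at the upper end of that range. The finer rule puts the reaction energy in free energy of a further step of the class at its electronic reaction energy plus 17.4 kcal/mol, margin 1.0 kcal/mol, as far as that range reaches from the median; a margin here is on the correction alone, not on the reaction energy's own accuracy. This step by the coarser rule: -39.5 kcal/mol, against -39.3 kcal/mol from the calculation, a gap of 0.2 kcal/mol, inside that rule's margin of 2.0 kcal/mol. Worked with the class's median, -57.6 kcal/mol plus 17.4 kcal/mol comes to -40.2 kcal/mol, 0.9 kcal/mol from the computed -39.3 kcal/mol, inside the class's margin of 1.0 kcal/mol; the nearer estimate is the coarser one.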